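I start with what is drawn. The diene is `Br/[CH:9]=[CH:3]/[CH:1]=[CH2:7]`. Bromine sits on C9, one terminus. The other terminus, C7, is a plain methylene end. C3 and C1 are the inner carbons and carry only hydrogen.

The partner is `CO/[CH:8]=[CH:5]/C=O`. Its alkene is C8 and C5. A methoxy group sits on C8. An aldehyde group sits on C5.

Now the connections. C7-C5 forms. C9-C8 forms. That puts the bromine-bearing carbon next to the methoxy-bearing carbon, and the methylene end next to the carbon with the aldehyde. C7-C1 drops to a single bond. C3-C9 drops to a single bond. C5-C8 drops to a single bond. C1-C3 rises to a double bond. The product is `CO[C@@H]1[C@H](Br)C=CC[C@H]1C=O`, a cyclohexene with three stereocentres in a row. At the saddle point the reacting atoms form a ring of six atoms, the diene is s-cis, and the approach is exo.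

One saddle point, then. How high is it? And which height do I mean? Does the answer depend on the kind of energy I quote? I fix a convention before I quote anything: unless something else is named, an energy here is an electronic energy at ωB97M-V/def2-TZVP on geometries from B3LYP-D3(BJ)/def2-SVP in the gas phase, and a barrier is counted from the separated molecules.

With that fixed, the calculation finds a barrier in electronic energy above the separated molecules at ωB97M-V/def2-TZVP//B3LYP-D3(BJ)/def2-SVP in the gas phase that comes to 25.3 kcal/mol. That is my baseline. I move on one kind at a time.

Zero-point energy comes next: going from electronic energy to electronic energy with zero-point energy at B3LYP-D3(BJ)/def2-SVP in the gas phase raises the barrier, counted from the separated molecules, by 1.5 kcal/mol. I commit to that and go on.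

For enthalpy, going from electronic energy to enthalpy at B3LYP-D3(BJ)/def2-SVP in the gas phase moves the barrier, counted from the separated molecules, by 0.7 kcal/mol, which counts as about the same.

Free energy is the next kind. Here going from electronic energy to free energy (harmonic, 1 atm) at B3LYP-D3(BJ)/def2-SVP in the gas phase raises the barrier, counted from the separated molecules, by 14.9 kcal/mol. On the same saddle point this leaves a barrier in free energy (harmonic, 1 atm) above the separated molecules at ωB97M-V/def2-TZVP//B3LYP-D3(BJ)/def2-SVP in the gas phase that comes to 40.1 kcal/mol.

What about the soft vibrations? The treatment after Grimme gives each vibration an entropy between that of a harmonic oscillator and that of a free rotor, sliding toward the rotor as the vibration gets softer, while zero-point energy and enthalpy stay harmonic. With it the computed value is a barrier in free energy (low modes after Grimme, 1 atm) above the separated molecules at ωB97M-V/def2-TZVP//B3LYP-D3(BJ)/def2-SVP in the gas phase that comes to 40.8 kcal/mol.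

What does the standard state do? With harmonic modes I get a barrier in free energy (harmonic, 1 M) above the separated molecules at ωB97M-V/def2-TZVP//B3LYP-D3(BJ)/def2-SVP in the gas phase that comes to 38.3 kcal/mol. With the soft modes treated as above, the same change of standard state yields a barrier in free energy (low modes after Grimme, 1 M) above the separated molecules at ωB97M-V/def2-TZVP//B3LYP-D3(BJ)/def2-SVP in the gas phase that comes to 38.9 kcal/mol.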